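I take the drawing and commit to each step as I go: `N#Cc1cccc([C@@H:2]([F:7])[CH2:1][SiH3:9])c1>>N#Cc1cccc([CH:2]=[CH2:1])c1.[F:7][SiH3:9]`. The forecaster pictured one concerted move with no intermediate on the way. As drawn, from left to right, this step is a four-centre beta-elimination of a 2-substituted ethylsilane. I read the atoms. C2 bears the fluorine and the aryl ring, and C1 bears the silyl group. Silicon carries three hydrogens besides C1. The cyano group stands meta to the ring carbon that carries C2. As drawn, Si9-F7 forms, Si9-C1 breaks, C2-F7 breaks, and C1-C2 rises to a double bond. The fluorine has to pass from C2 to Si9.

The forecaster reasoned that the new silicon-fluorine bond and a conjugated alkene would make the step strongly exothermic. Breaking the carbon-fluorine bond would put positive charge on C2, and the aryl ring should spread that charge. The forecaster argued that the meta cyano group would withdraw inductively and raise the barrier. It reasoned that the silyl group on C1 should stabilise the charge on C2 and help the elimination along. The forecaster judged that these effects would fix the height of the barrier. At the transition state the forecaster expected C2-F7 to be stretched well beyond its normal length. It expected Si9-C1 to be stretched too. The forecaster argued that a strongly exothermic step would pull the transition state toward the reactant side. The forecaster concluded that partly broken bonds would balance that pull, and that the transition state would be central.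

I turn to the calculation. Is there a stop along the way? The path has a single stage. I look at the saddle point and find a single imaginary frequency of 473i cm-1.

Now the energies. What follows is electronic energy at B3LYP-D3(BJ)/def2-TZVP on geometries from B3LYP-D3(BJ)/def2-SVP in the gas phase wherever nothing else is named, with each barrier counted from the minimum at the reactant end of the path. I write down a -22.8 kcal/mol reaction energy in electronic energy between the minima at the two ends of the path at B3LYP-D3(BJ)/def2-TZVP//B3LYP-D3(BJ)/def2-SVP in the gas phase for the step as drawn. How high is the climb? On the geometries optimised at B3LYP-D3(BJ)/def2-SVP, the saddle point's and those of the minima on both sides, the barrier in electronic energy above the minimum at the reactant end of the path in the gas phase comes to 33.1 kcal/mol at B3LYP-D3(BJ)/def2-SVP, 31.4 kcal/mol at B3LYP/6-31G(d), 35.5 kcal/mol at PBE0-D3(BJ)/def2-SVP, 34.7 kcal/mol at ωB97X-D/6-311+G(d,p) and 28.3 kcal/mol at B3LYP-D3(BJ)/def2-TZVP. The blind forecast of 35.0 kcal/mol for the barrier in electronic energy above the minimum at the reactant end of the path at B3LYP-D3(BJ)/def2-TZVP//B3LYP-D3(BJ)/def2-SVP in the gas phase lies 6.7 kcal/mol over the calculated value.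

I add the medium. Going from the gas phase to the SMD (solvation model based on density) continuum model of acetonitrile at B3LYP-D3(BJ)/def2-SVP, in electronic energy, lowers the barrier, counted from the reactant at its lowest located minimum, by 4.1 kcal/mol. Going from the gas phase to the SMD (solvation model based on density) continuum model of toluene at B3LYP-D3(BJ)/def2-SVP, in electronic energy, lowers the barrier, counted from the reactant at its lowest located minimum, by 1.8 kcal/mol.

Geometry now. For the silicon-carbon bond I have Si9-C1 measuring 1.90 Å at the reactant end of the path and Si9-C1 measuring 2.08 Å at the transition state. The forecast of 2.20 Å for Si9-C1 is 0.12 Å longer than the calculated value and counts as a hit. The carbon-fluorine bond comes next, and I have C2-F7 measuring 1.39 Å at the reactant end of the path and C2-F7 measuring 1.92 Å at the transition state. The forecast of 1.85 Å for C2-F7 is 0.07 Å shorter than the calculated value and counts as a hit. I complete the set with Si9-F7 measuring 1.89 Å, then Si9-F7 measuring 1.64 Å at the product end of the path. I check the motion bond by bond: C2-F7 makes up 62% of the stretching of the three forming and breaking bonds in the imaginary mode, Si9-F7 makes up 21% of the stretching of the three forming and breaking bonds in the imaginary mode, and Si9-C1 makes up 17% of the stretching of the three forming and breaking bonds in the imaginary mode.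

How far have the bonds come? The charges are IAO charges and the bond orders are of Wiberg's kind, in the IAO basis, at B3LYP-D3(BJ)/def2-SVP. The bond order of C2-F7 at the transition state, 0.30, is smaller than that of Si9-C1, 0.58. I write down a bond order of 0.34 for Si9-F7 at the transition state beside a bond order of 1.28 for C1-C2. I check the charges on the two atoms that meet. On fluorine the calculation has a charge of -0.33 e on F7 at the reactant end of the path and a charge of -0.51 e on F7 at the transition state. On silicon I read a charge of 0.62 e on Si9 at the reactant end of the path and a charge of 0.78 e on Si9 at the transition state. I turn the orders into progress: C2-F7 has covered 65% of the way to its product bond order, Si9-C1 has covered 37% of the way to its product bond order, and Si9-F7 has covered 49% of the way to its product bond order. At the transition state, Si9-C1 is less advanced than C2-F7. Then the position of the whole: the three forming and breaking bonds have made 50% of their change in bond order on average at the transition state, with a synchronicity of 0.86 at the transition state. The blind forecast that the transition state would be central holds: this is a central transition state.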